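Let us start with what the forecaster could see, and what not. It had the drawn structures, the list of bonds that change, the level and the medium. It had no number from any calculation. You are in the same position for the next few minutes.

Look at the reactant, `N[CH:9]([N:6]=O)[CH2:4][CH3:7]`. C9 carries an amino group, the nitroso nitrogen N6 and the methylene carbon C4, and C4 carries the methyl carbon C7. The products are `N[CH:9]=[CH2:4]` and `O=[N:6][CH3:7]`. What has to happen? C7-N6 forms. C4-C7 breaks and C9-N6 breaks. C9-C4 rises to a double bond. The reacting atoms C9, C4, C7 and N6 close a ring of four atoms at the saddle point.

How would you estimate the cost of that? The forecaster reasoned that a methyl group handed across a ring of four atoms would need two sigma bonds stretched at once. It expected only weak bonding in the ring to pay for this. The forecaster thought that the amino group and the nitroso group would help somewhat, but it judged that methyl should be a poor migrating group. It therefore expected a very high barrier, somewhat under the cost of plain homolysis.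

And the geometry? The forecaster pictured the methyl carbon roughly midway between C4 and N6, so it expected both of its partial bonds to be long and alike. The forecaster assumed that the bonds traded would leave the energies of the two sides close. On that reasoning it expected a transition state about midway along the path.

Now to the optimised saddle point, and the forming bond is the place to begin. The product has C7-N6 at 1.47 Å at the product end of the path, and on the way there the calculation finds C7-N6 at 2.00 Å at the transition state. The forecast of 2.10 Å for C7-N6 came out 0.10 Å too long, which counts as a hit.

What about the bond that the methyl group leaves? The starting structure shows C4-C7 at 1.53 Å at the reactant end of the path, and the saddle point shows C4-C7 at 2.28 Å at the transition state. For this distance, the forecast of 2.15 Å for C4-C7 came out 0.13 Å too short, which counts as a hit.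

The third bond of the ring deserves a look as well. Its two values are C9-N6 at 1.51 Å at the reactant end of the path and C9-N6 at 1.68 Å at the transition state.

How high is the saddle point? You need a convention before any energy: barriers are counted from the minimum at the reactant end of the path; unless something else is named they are given in electronic energy, in the gas phase, at ωB97M-V/def2-TZVP//B3LYP-D3(BJ)/def2-SVP. With three functionals on one geometry, the barrier in electronic energy above the minimum at the reactant end of the path in the gas phase, always with the saddle point and the minima on both sides as optimised at B3LYP-D3(BJ)/def2-SVP, comes to 67.1 kcal/mol at B3LYP-D3(BJ)/def2-SVP, 73.9 kcal/mol at M06-2X/def2-TZVP and 74.4 kcal/mol at ωB97M-V/def2-TZVP. On the height, then, the blind forecast of 68.0 kcal/mol for the barrier in electronic energy above the minimum at the reactant end of the path at ωB97M-V/def2-TZVP//B3LYP-D3(BJ)/def2-SVP in the gas phase came out 6.4 kcal/mol too low. The other end of the path is reached with a reaction energy of 18.1 kcal/mol in electronic energy between the minima at the two ends of the path at ωB97M-V/def2-TZVP//B3LYP-D3(BJ)/def2-SVP in the gas phase. At this level, that is further uphill than the forecaster's guess that the two sides would be close in energy.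

How far has each bond come at the top? One more convention is needed here: charges are IAO charges and bond orders are Wiberg bond orders in the IAO basis, at B3LYP-D3(BJ)/def2-SVP. Take the bonds one by one. C7-N6 has made 48% of its change in bond order at the transition state. C4-C7 has made 65% of its change in bond order. C9-N6 has made 29% of its change in bond order. For the pair that breaks, the bond order of C9-N6 at the transition state, 0.67, is larger than that of C4-C7, 0.37. The sequence is told by two findings: along the path C9-N6 lags behind C7-N6, and along the path C9-N6 lags behind C4-C7. The double bond in the making has a bond order of 1.18 for C9-C4 at the transition state. In the computed profile the path has a single stage.

Does charge pile up on the travelling carbon? The methyl carbon carries -0.38 e on C7 at the reactant end of the path and -0.39 e on C7 at the transition state. The nitrogen that receives it has 0.08 e on N6 at the reactant end of the path and 0.13 e on N6 at the transition state.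

Where on the path does the saddle point sit? Averaging gives you the measure: on average the three forming and breaking bonds stand at 47% of their change in bond order. The blind forecast that the transition state would be central holds: the transition state is central.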